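Bonds to make and break in `c1(-c2ccccc2)c(OCCCN)c2ccc(Cl)cc2n[c:1]1[O-:5].[CH3:4][Cl:8]>>c12c(ccc(Cl)c1)c(OCCCN)c([c:1](n2)[O:5][CH3:4])-c1ccccc1.[Cl-:8]`: O5-C4 forms and C4-Cl8 breaks. O5 carries the formal negative charge in the substrate and sits on the ring carbon C1; C4 is the methyl carbon of the chloromethane, bonded to Cl8. In the products O5 bears the methyl group and Cl8 stands alone as chloride. The phenyl ring, the ring chlorine and the amine chain are drawn unchanged on both sides. The change drawn is a displacement of halide from an alkyl halide by an aryloxide.

Note to self: one saddle point, several correct numbers for "the barrier". How high is it? What happens to that height when the kind of energy changes? And from which zero is it counted?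

Conventions for these notes: gas-phase electronic energy is meant, measured from the separated molecules, except where stated. The origin of the structures and energies is the neural network potential OrbMol v2.

In the calculation, bare electronic energy gives the saddle point an 8.2 kcal/mol barrier, in electronic energy, above the separated molecules. A single initial conformer underlies the barrier.

Now the move to free energy. The Grimme treatment of low modes gives each vibration an entropy between that of a harmonic oscillator and that of a free rotor, closer to the rotor the softer the vibration, while zero-point energy and enthalpy stay harmonic. Free energy (1 atm, 298 K, Grimme's treatment of low modes) instead of electronic energy raises the barrier counted from the separated molecules by 11.8 kcal/mol. The saddle point then stands at a 20.0 kcal/mol barrier, in free energy, above the separated molecules.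

Now the zero. Two partners offer two candidates: the molecules apart, or the two bound to each other in the minimum they form. Back in electronic energy, the second zero gives a 17.7 kcal/mol barrier, in electronic energy, above the partners' complex. From the two partners' complex the electronic barrier is 9.5 kcal/mol higher than from the separated molecules. In free energy, the same zero gives a 19.5 kcal/mol barrier, in free energy, above the complex of the two partners. The potential aims to copy ωB97M-V/def2-TZVPD.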